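`COC=[C:5]=[O:7].O=[C:6]=[CH:4]C(F)(F)F`

Two bonds have to be made, C4-C5 and C6-O7, while C4-C6 drops to a single bond and C5-O7 drops to a single bond. Those four changes are the whole job, and they involve two small molecules, both ketenes carrying one substituent each.

One partner is methoxyketene, `COC=[C:5]=[O:7]`. Its central carbon is C5, double-bonded to O7 on one side and to a second carbon on the other. That second carbon carries one hydrogen and the methoxy group, attached through the methoxy oxygen. The methoxy group therefore stands next to a reacting atom, one carbon away from C5.

The other partner is trifluoromethylketene, `O=[C:6]=[CH:4]C(F)(F)F`. Its central carbon is C6, which also holds an unlabelled oxygen by a double bond. Its end carbon is C4, which holds one hydrogen and the trifluoromethyl group. This group is attached directly to a reacting atom.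

Methoxyketene brings C5 and O7 into the new ring, the carbon and oxygen of its carbonyl unit. Trifluoromethylketene brings C4 and C6, its two ketene carbons.

The product is `CO/C=[C:5]1/[O:7][C:6](=O)[C@H:4]1C(F)(F)F`, a lactone. Its ring has four members: three carbons and one oxygen. Going round it, the order is O7, C6, C4, C5 and back to O7. C6 is the lactone carbonyl carbon and keeps its unlabelled oxygen as a double-bonded oxygen. C4 is a ring carbon that still holds its hydrogen and the trifluoromethyl group, and it is drawn as a stereocentre. C5 keeps its double bond to the carbon with the methoxy group, and that double bond lies outside the ring. The methoxy group ends up on this outer alkene carbon, as an enol ether attached to the ring.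

For this reaction's class there is a card, counted over 35 reactions that we computed ourselves; as drawn, each is a [2+2] cycloaddition of two ketenes to a 4-alkylidene beta-lactone (the diketene type), and each has a path that joins its two ends; all of them pair two monosubstituted ketenes, have an acceptor group, an alkyl group or a group bound through O, N, S or Se as their varied group, and have 11 to 14 non-hydrogen atoms in all. Energies are electronic energies at ωB97M-V/def2-TZVP//B3LYP-D3(BJ)/def2-SVP in the gas phase; a barrier counts from the separated molecules. On the card the middle eight tenths of the barriers run from 11.2 kcal/mol to 25.5 kcal/mol, around a median of 18.5 kcal/mol. With each member left out in turn, the median of the others misses its barrier by 4.8 kcal/mol on the mean and comes within two kcal/mol for 26% of them. Made without this reaction, the estimate is 18.4 kcal/mol. Calculated, the barrier is 20.3 kcal/mol. That lies inside the span of the card's middle eight tenths. The estimate missed by 1.9 kcal/mol, too low; that is smaller than the card's mean error of 4.8 kcal/mol. At the saddle point, C4-C5: between 1.63 Å and 1.89 Å in eight of ten of the card's reactions, 1.71 Å by the card's estimate, 1.73 Å in the calculation; C6-O7: between 2.35 Å and 2.48 Å in eight of ten of the card's reactions, 2.41 Å by the card's estimate, 2.40 Å in the calculation. As judged by how far its bonds have changed, the saddle point is early.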